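`Br[c:8]1[n:3][n:4][cH:2][n:6][n:10]1.C[C:5]#[CH:9]>>C[C:5]1=[CH:9][C@:8]2(Br)[N:3]=[N:4][C@H:2]1[N:6]=[N:10]2`

`FC(F)(F)c1cccc(-[c:8]2[n:3][n:4][cH:2][n:6][n:10]2)c1.C[C:5]#[CH:9]>>C[C:5]1=[CH:9][C@:8]2(c3cccc(C(F)(F)F)c3)[N:3]=[N:4][C@H:2]1[N:6]=[N:10]2`

Taken from left to right as drawn, each of the two reactions is a Diels-Alder reaction of an azine with an alkyne.

The single change between the two structures is the group on C8: the bromo member has a bromine atom there, and the 3-(trifluoromethyl)phenyl member has a benzene ring bonded through one of its carbons and bearing a trifluoromethyl group of its own. On the left-hand side of each reaction stand two separate molecules. One is a six-membered ring of four nitrogens and two carbons, the other a three-carbon alkyne with a methyl group at one end of its triple bond and a hydrogen at the other. On the right-hand side stands one molecule, a cage with two bridgehead carbons joined by three two-atom bridges. The bridgeheads are C8 and C2, and the bridges are N3-N4, N10-N6 and C9-C5. In both members, two bonds form: C8-C9 and C2-C5. C9-C5 drops from a triple to a double bond. C8-N3, C8-N10, N4-C2 and N6-C2 drop to single bonds, while N3-N4 and N10-N6 rise to double bonds. No bond is gone outright: each atom pair bonded on the left-hand side is still bonded on the right. The changed group sits on an atom whose bonds change, on both sides. On the left-hand side, its carbon C8 is a ring atom bonded to N3 and N10. On the right-hand side, the group is on the same C8, now a bridgehead carrying the new C8-C9 bond, with C2 at the opposite bridgehead.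

The reaction energies compared are electronic ones, for the gas phase; both reaction energies are defined alike: the difference between the separate, relaxed molecules of the two sides, with the left-hand side subtracted; structures are not part of the comparison: reactants and products are those optimised at B3LYP-D3(BJ)/def2-SVP for both levels; reaction energies are ranked with their signs, the more negative being the lower, and not ranked at 1.0 kcal/mol or less apart.

The bromo member has a reaction energy of -31.9 kcal/mol at B3LYP/def2-SVP, the 3-(trifluoromethyl)phenyl member one of -26.9 kcal/mol; the two differ by 5.0 kcal/mol, with the bromo member the lower.

The reaction energies at B3LYP-D3(BJ)/def2-SVP are -39.5 kcal/mol (the bromo member) and -35.1 kcal/mol (the 3-(trifluoromethyl)phenyl member); the two differ by 4.4 kcal/mol, with the bromo member the lower.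

On paper, the 3-(trifluoromethyl)phenyl member's reaction forwards and the bromo member's backwards add up to an exchange, whose energy is the 3-(trifluoromethyl)phenyl member's reaction energy less the bromo member's.

On going from B3LYP/def2-SVP to B3LYP-D3(BJ)/def2-SVP the reaction energy of the bromo member shifts by -7.6 kcal/mol, the one of the 3-(trifluoromethyl)phenyl member by -8.2 kcal/mol; the difference between the two changes by 0.6 kcal/mol, from +5.0 kcal/mol to +4.4 kcal/mol.

For this class the count runs over 100 pairs, which draw on 84 reactions: 0.9 kcal/mol is the median size of a difference's change, 8.2 kcal/mol that of a reaction energy's shift; in eight pairs out of ten the change is 2.0 kcal/mol or less; 85 pairs can be ranked at B3LYP/def2-SVP, and at B3LYP-D3(BJ)/def2-SVP the ranking is unchanged in 81, reversed in none and lost, as too close, in 4; the pairs counted for the class include this pair.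

In the case of one more pair from this class, estimate the difference at B3LYP-D3(BJ)/def2-SVP by the one at B3LYP/def2-SVP; eight times out of ten the two lie within 2.0 kcal/mol; of the 85 ranked pairs the ranking survives in 81; a difference changes by 0.9 kcal/mol in the median, a reaction energy on its own shifts by 8.2 kcal/mol: at least twice as much; agreement between the two settings is counted; the accuracy of either level is a separate matter.

This pair: a change of 0.6 kcal/mol in the difference, within the 2.0 kcal/mol that covers eight pairs in ten; and the bromo member keeps the lower reaction energy from B3LYP/def2-SVP to B3LYP-D3(BJ)/def2-SVP.

How often such an estimate holds was counted on some computed cases of the class; for further cases it may hold less often.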